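Let us put the step on the board and look at it for a while: `O=[c:1]1[o:6][n:2][c:7](-[c:3]2ccc(-c3cccc(Cl)c3)o2)[o:9]1>>O=[C:1]=[O:6].Clc1cccc(-c2cc[c:3]([N:2]=[C:7]=[O:9])o2)c1`. The step drawn here, read from left to right, is a loss of carbon dioxide from a dioxazolone to an isocyanate (the Lossen type).

On seeing the ring the forecaster thought of N2-O6 as the weakest link. That nitrogen-oxygen single bond should stretch furthest, and it should be close to cleavage at the saddle point.

Let us hold that thought and read the drawing slowly. The ring as drawn has five members. Going round it we meet C1, O6, N2, C7 and O9. C1 carries the exocyclic oxygen, and C7 is joined to C3, a carbon of the furan. The other carbon next to the furan oxygen bears the chlorophenyl group. On the right of the arrow C3 is joined to N2, and N2, C7 and O9 make up the isocyanate. C1, O6 and the exocyclic oxygen leave as carbon dioxide. So one bond forms, C3-N2, and three break: C3-C7, N2-O6 and C1-O9. O6-C1 rises to a double bond in the carbon dioxide, and C7-O9 rises to a double bond in the isocyanate.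

Back to the forecaster. The forecaster pictured C3 as a migrating furan carbon with a bridged, three-centre character. The forecaster reasoned that C3 would keep its hold on C7 at the saddle point and would only begin to lean toward N2. C3-C7 should therefore stay close to its length in the ring. Advanced cleavage at N2-O6 should be offset by the partial change at C3-N2 and C3-C7. The forecaster concluded that the transition state would be central. The forecaster reasoned that the electron-rich furan would lower the barrier somewhat, because the migrating carbon would stabilise the electron deficiency developing at nitrogen. The forecaster reasoned that a ring of this type would give up carbon dioxide on moderate heating, and it guessed its barrier from that, with the furan's help included.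

Now let us turn to the calculation and go bond by bond, beginning with the lengths. Take C3-C7: the calculation opens with a C3-C7 distance of 1.44 Å at the reactant end of the path, and then comes a C3-C7 distance of 1.49 Å at the transition state. The forecast of 1.60 Å for C3-C7 proved 0.11 Å too long, which counts as a hit. Then we look at N2-O6, which has an N2-O6 distance of 1.41 Å at the reactant end of the path and an N2-O6 distance of 1.94 Å at the transition state. The forecast of 1.85 Å for N2-O6 proved 0.09 Å too short, which counts as a hit. The two other bonds go on the board as well. C1-O9 runs from a C1-O9 distance of 1.38 Å at the reactant end of the path to a C1-O9 distance of 1.98 Å at the transition state. So the guess that N2-O6 would stretch furthest did not hold: by the saddle point C1-O9 has stretched further. The new bond shows a C3-N2 distance of 2.08 Å and ends with a C3-N2 distance of 1.36 Å at the product end of the path.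

We want a common scale for all four bonds now. Here charges are IAO charges and bond orders are Wiberg bond orders in the IAO basis, at B3LYP-D3(BJ)/def2-SVP. We write the two bonds at C3 on the board. C3-N2 has made 18% of its change in bond order at the transition state, and C3-C7 has made 18% of its change in bond order. Then come the two ring bonds to oxygen. N2-O6 has made 65% of its change in bond order, and C1-O9 has made 71% of its change in bond order. In the raw numbers, the bond order of N2-O6 at the transition state, 0.35, is smaller than that of C3-C7, 0.90. The bond order of C1-O9 at the transition state, 0.28, is smaller than that of N2-O6, 0.35. On average the four forming and breaking bonds stand at 43% of their change in bond order at the transition state.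

Where, then, does the saddle point stand between the two ends of the path? The blind forecast that the transition state would be central holds: the saddle point is central. Along the path the bonds change in one stage. Along the path C3-N2 lags behind N2-O6, and along the path C3-N2 lags behind C1-O9.

Let us follow the motion across the top. The saddle point has a single imaginary frequency of 453i cm-1. Of the stretching of the four forming and breaking bonds in the imaginary mode, N2-O6 makes up 43%. Of the stretching of the four forming and breaking bonds in the imaginary mode, C1-O9 makes up 35%. Of the stretching of the four forming and breaking bonds in the imaginary mode, C3-N2 makes up 22%. Of the stretching of the four forming and breaking bonds in the imaginary mode, C3-C7 makes up 0%.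

The two ring oxygens deserve a look too. We set O6 with a charge of -0.21 e at the reactant end of the path beside O6 with a charge of -0.32 e at the transition state. Likewise we set O9 with a charge of -0.29 e at the reactant end of the path beside O9 with a charge of -0.44 e at the transition state.

That leaves the energy, and we write its convention at the top of the board. The setting, unless another is named: electronic energy with zero-point energy, ωB97X-D/def2-SVP//B3LYP-D3(BJ)/def2-SVP, the gas phase, with a barrier measured from the minimum at the reactant end of the path. For the overall change the calculation has a reaction energy that comes to -48.1 kcal/mol in electronic energy with zero-point energy between the minima at the two ends of the path at ωB97X-D/def2-SVP//B3LYP-D3(BJ)/def2-SVP in the gas phase. The climb comes out as a 44.1 kcal/mol barrier in electronic energy with zero-point energy above the minimum at the reactant end of the path at ωB97X-D/def2-SVP//B3LYP-D3(BJ)/def2-SVP in the gas phase. The blind forecast of 36.0 kcal/mol for the barrier in electronic energy with zero-point energy above the minimum at the reactant end of the path at ωB97X-D/def2-SVP//B3LYP-D3(BJ)/def2-SVP in the gas phase proved 8.1 kcal/mol too low.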